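`CO[C:2](=[O:1])[CH-:3][N+:7]#[C:8]c1ccc(C(C)=O)cc1>>CO[c:2]1[o:1][c:8](-c2ccc(C(C)=O)cc2)[n:7][cH:3]1`

`CO[C:2](=[O:1])[CH-:3][N+:7]#[C:8]c1ccc(F)cc1>>CO[c:2]1[o:1][c:8](-c2ccc(F)cc2)[n:7][cH:3]1`

As drawn, from left to right, either reaction is a ring closure of a C-acyl nitrile ylide to an oxazole.

The one change between the two structures lies in the aryl group on C8: the 4-acetylphenyl member carries an acetyl group on that benzene ring, and the 4-fluorophenyl member carries a fluorine atom at the same ring position, para to the bond to C8. The aryl group sits directly on an atom that gains a bond, and the varied substituent lies beyond it, on the benzene ring. The rest of the drawing is common to both reactions. Each reactant is a methyl ester whose carbonyl carbon C2 holds the carbonyl oxygen O1 and a methoxy group. C2 is joined to C3, a carbon with one hydrogen and a formal negative charge. C3 is bonded to N7, which has a formal positive charge and a triple bond to C8. The chain O1, C2, C3, N7, C8 has its two ends unbonded. In both reactions C8-O1 forms and closes the chain; no bond breaks as drawn. C2-O1 drops to a single bond, C3-C2 rises to a double bond, and the triple bond C8-N7 becomes a double bond. Each product is an oxazole. Its ring has five atoms: one oxygen, one nitrogen and three carbons. In the products, O1 lies between C2 and C8, and N7 between C8 and C3. C2 keeps the methoxy group, C3 keeps its hydrogen, and C8 keeps the aryl group.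

All barriers here come from one level, B3LYP-D3(BJ)/def2-SVP, in the gas phase; a barrier means, for both members, the height above the reactant at its lowest located minimum; both kinds of energy rest on the geometries computed at B3LYP-D3(BJ)/def2-SVP, and the harmonic frequencies are computed there too; at 1.0 kcal/mol or less a gap counts as too close to call; for the free energies every molecule counts as an ideal gas at 1 atm and 298.15 K. The 4-acetylphenyl member comes to a barrier of 6.0 kcal/mol in electronic energy, the 4-fluorophenyl member to one of 7.1 kcal/mol; the 4-acetylphenyl member's is the lower by 1.1 kcal/mol. In free energy one finds a barrier of 7.5 kcal/mol for the 4-acetylphenyl member and of 7.9 kcal/mol for the 4-fluorophenyl member, a gap of 0.4 kcal/mol: too close to call. The 4-acetylphenyl member's barrier moves by +1.5 kcal/mol from electronic energy to free energy, the 4-fluorophenyl member's by +0.8 kcal/mol; with its sign, as the 4-fluorophenyl member's barrier less the 4-acetylphenyl member's, the gap reads +1.1 kcal/mol and then +0.4 kcal/mol: a move of 0.7 kcal/mol. Over 39 counted pairs, made of 40 reactions of this class, a barrier's move has a median size of 0.8 kcal/mol, a gap's move one of 0.4 kcal/mol, and eight of ten gaps move by no more than 0.9 kcal/mol; 22 of the pairs have a gap that is called in electronic energy: in free energy the order is kept in 16 of these, turned round in none and too close to call in 6; the count takes in this pair too. Turning to a further pair of the class, take the gap in electronic energy as the estimate of the gap in free energy, usually to within 0.9 kcal/mol; a single barrier is another matter: its median move, 0.8 kcal/mol, is at least twice the gap's, 0.4 kcal/mol; how true the harmonic treatment is lies outside these numbers. The gap of this pair moves by 0.7 kcal/mol, which lies within the 0.9 kcal/mol that covers eight cases of ten; and the order that is called in electronic energy cannot be called in free energy.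

How often such an estimate holds was counted on some computed cases of the class; for further cases it may hold less often.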